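Notes to self on losing sulfur dioxide from a ring. Start with what is drawn: `COC(=O)[C:8]1=[C:5](C)[CH2:1][S@:9](=O)[O:6][CH2:2]1`. The ring holds C8, C5, C1, S9, O6 and C2, six atoms in all. C8 carries the ester group and C5 carries the methyl group, and these two carbons share the ring double bond. C1 is a methylene between C5 and S9. C2 is a methylene between C8 and O6. S9 also carries a doubly bonded oxygen outside the ring. The second starting structure is `COC(=O)[C:8]1=[C:5](C)[CH2:1][S@@:9](=O)[O:6][CH2:2]1`, and it differs from the first in the configuration at S9. These are mirror images, and either enantiomer can take either of the paths described below.

The step as drawn is `COC(=O)[C:8]1=[C:5](C)[CH2:1][S@:9](=O)[O:6][CH2:2]1>>COC(=O)[C:8]([C:5](C)=[CH2:1])=[CH2:2].O=[S:9]=[O:6]`. C1-S9 breaks and C2-O6 breaks. C1-C5 and C8-C2 rise to a double bond, C5-C8 drops to a single bond, and O6-S9 gains double-bond character. The products are `[CH2:1]=[C:5](C)[C:8](=[CH2:2])C(=O)OC`, with C1 and C2 as its two methylene ends, and `O=[S:9]=[O:6]`, which keeps S9 and O6. Both starting structures lead to this same pair of products by breaking the same bonds. The fork is therefore one of name: one path is exo, the other endo, and each has a ring of six reacting atoms at its transition state. How high is each barrier, and what separates the two transition states?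

From the structures, the forecaster reasoned that the two paths would differ only in where the oxygen outside the ring would sit at the transition state. The forecaster pictured that oxygen over the face of the developing diene on the endo path. It reasoned that the lone pairs of this oxygen could interact weakly with the developing pi system there. On the exo path that help should be absent, and the oxygen should sit near the methyl group on C5. The forecaster expected that the endo path would have the lower barrier. The forecaster reasoned that the gap would stay small because these interactions would be weak.

The level is ωB97M-V/def2-TZVP//B3LYP-D3(BJ)/def2-SVP in the gas phase, the energies are given in electronic energy and a barrier is counted from the reactant at its lowest located minimum, unless something else is named. The blind forecast that the endo path would have the lower barrier holds: the barrier in electronic energy above the reactant at its lowest located minimum at ωB97M-V/def2-TZVP//B3LYP-D3(BJ)/def2-SVP in the gas phase on the endo path, 20.9 kcal/mol, is lower than that on the exo path, 24.1 kcal/mol. On the size of the separation, the blind forecast of 1.5 kcal/mol for the gap by which the endo path would lie below the other, both barriers taken in electronic energy above the reactant at its lowest located minimum at ωB97M-V/def2-TZVP//B3LYP-D3(BJ)/def2-SVP in the gas phase, came out 1.7 kcal/mol too small, which counts as a hit.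

Now the bottom line for the pair. The endo path is favoured over the exo path, of the paths computed, and the barrier in electronic energy above the reactant at its lowest located minimum at ωB97M-V/def2-TZVP//B3LYP-D3(BJ)/def2-SVP in the gas phase of the endo path lies 3.2 kcal/mol below that of the exo path.

Next come the transition states themselves, one question at a time. By bond order is meant the Wiberg bond order in the IAO basis, by charge the IAO charge, at B3LYP-D3(BJ)/def2-SVP. Where along each path do they stand? The transition state is central in both paths. How do C1-S9 and C2-O6 compare at each saddle point? Taking the exo path, C1-S9 and C2-O6 are about equally far along at the exo transition state. Then the other one: C1-S9 and C2-O6 are about equally far along at the endo transition state. Setting the two saddle points side by side, the two paths are about the same in the share of its change in bond order that C1-S9 has made, the share of its change in bond order that C2-O6 has made, the charge on C1, the charge on C2, the charge on O6 and the charge on S9, all at the transition state.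

What about the energy between the two ends of each path? The reaction energy in electronic energy between the separate, relaxed molecules of the two sides at ωB97M-V/def2-TZVP//B3LYP-D3(BJ)/def2-SVP in the gas phase on the exo path, 10.6 kcal/mol, and that on the endo path, 9.9 kcal/mol, are about the same. The gap between these reaction energies can only come from the conformers computed. Last, the same pair of barriers once more: the barrier in electronic energy above the reactant at its lowest located minimum at B3LYP-D3(BJ)/def2-SVP in the gas phase on the exo path, 18.9 kcal/mol, is higher than that on the endo path, 17.4 kcal/mol.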